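Bonds to make and break in `C[C:7](=O)[O:4]/[CH:9]=[CH:8]\[CH:2]=[N:6]\c1cccc(Cl)c1>>C[C:7](=O)[N:6](c1cccc(Cl)c1)/[CH:2]=[CH:8]\[CH:9]=[O:4]`: N6-C7 has to form and O4-C7 has to break. As drawn, from left to right, this step is a 1,5-shift of an acyl group from oxygen to nitrogen.

Left side: the reactant is the acetate ester of an enol, and the other end of that enol is an imine. C7 is the acetyl carbon; it carries a methyl group, its carbonyl oxygen and O4. O4 is bonded to C9, and the chain runs on through C8 and C2 to N6. C9 and C8 share a double bond, and so do C2 and N6, with the single bond C2-C8 between them. C9, C8 and C2 each carry one hydrogen. O4 and C2 are drawn cis across C8-C9. N6 has two partners, C2 and the aryl ring, a benzene ring with chlorine meta to the carbon on N6. C8 and that ring carbon are drawn trans across N6-C2.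

Right side: the product is an amide with an aldehyde at the end of its chain. N6 has three partners here: C7, C2 and the aryl ring. O4 is the aldehyde oxygen, with C9 as its one partner. Along the chain, C9-O4 rises to a double bond, C8-C9 drops to a single bond, C2-C8 rises to a double bond, and N6-C2 drops to a single bond. N6 and C9 are drawn cis across C2-C8.

The structures are the gas-phase ones throughout, and a solvent model is laid on them in single-point calculations; the zero of every barrier is the reactant at its lowest located minimum; the barriers told here are electronic energies, all at B3LYP-D3(BJ)/def2-SVP. This step has a barrier of 13.4 kcal/mol in the gas phase and one of 12.9 kcal/mol in a conductor-like polarizable continuum model of acetonitrile, and the shift is -0.5 kcal/mol. With 155 steps of this class counted, a median shift of -1.8 kcal/mol is found, and a span of -2.9 kcal/mol to -0.5 kcal/mol for eight of ten; this step belongs to those counted and lies at the upper edge of that span. Turning to a further step of this class, to get the barrier in the conductor-like model of acetonitrile, take 1.8 kcal/mol off the one in the gas phase, plus or minus 1.3 kcal/mol, the farthest that the span runs from its median; no error of a continuum model is in that margin, only the spread of the shift; with 1.3 kcal/mol of margin on 1.8 kcal/mol, eight cases of ten share the sign of the shift, while its size runs from -2.9 kcal/mol to -0.5 kcal/mol. On the present step 13.4 kcal/mol less 1.8 kcal/mol comes out at 11.6 kcal/mol; computed in the conductor-like model of acetonitrile, the barrier is 12.9 kcal/mol; the gap, 1.3 kcal/mol, lies inside the margin; the barrier in the gas phase, left as it is, lies 0.5 kcal/mol from the value computed in the conductor-like model of acetonitrile: nearer than the rule's estimate.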